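`CC(C)/[CH:2]=[S+:5]/[O-:1].COC[C:4](C)=[CH2:6]`

How high is the barrier of this step at each of four levels of theory, when the structures all come from one optimisation?

The ring in which the bonds change has five atoms at the saddle point, C2, S5, O1, C6 and C4, and the reaction as drawn is `CC(C)/[CH:2]=[S+:5]/[O-:1].COC[C:4](C)=[CH2:6]>>COC[C@:4]1(C)[C@@H:2](C(C)C)[S:5][O:1][CH2:6]1`.

As drawn, from left to right, this step is a 1,3-dipolar cycloaddition of a sulfine (a thiocarbonyl oxide) to an alkene.

On the left, `CC(C)/[CH:2]=[S+:5]/[O-:1]` has C2 bonded to an isopropyl group and to S5, with a positive formal charge on S5 and a negative one on O1. Its partner `[CH2:6]=[C:4](C)COC` has C4 bearing a methyl group and a methoxymethyl group, and C6 is the methylene end. Two bonds form, C2-C4 and O1-C6. C2-S5 drops to a single bond, and C4-C6 drops to a single bond. The product carries no formal charges, and its ring runs through C4, C2, S5, O1 and C6. The transition state is endo, with methyl as the reference group on the alkene.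

The saddle point and the minima on both sides were optimised at B3LYP-D3(BJ)/def2-SVP. Every other level is a single point on those structures. What does each of these other levels do to the barrier, and by how much? What barrier stands at each level? And what reaction energy?

Throughout, energies are given in electronic energy at B3LYP-D3(BJ)/def2-SVP in the gas phase, unless something else is named, and a barrier is counted from the separated molecules.

Start with the two single points that share a functional, taking one basis set after the other. Set against B3LYP-D3(BJ)/def2-SVP, B3LYP/6-31G(d)//B3LYP-D3(BJ)/def2-SVP raises the barrier, counted from the separated molecules, by 12.6 kcal/mol, both in electronic energy in the gas phase. Next, set against B3LYP-D3(BJ)/def2-SVP, B3LYP/def2-SVP//B3LYP-D3(BJ)/def2-SVP raises the barrier, counted from the separated molecules, by 11.8 kcal/mol, both in electronic energy in the gas phase. The remaining single point has another functional and another basis set. Set against B3LYP-D3(BJ)/def2-SVP, ωB97X-D/6-311+G(d,p)//B3LYP-D3(BJ)/def2-SVP raises the barrier, counted from the separated molecules, by 8.5 kcal/mol, both in electronic energy in the gas phase.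

Now for the barriers themselves, in the same order of levels. In the calculation, the barrier in electronic energy above the separated molecules in the gas phase, always with the saddle point and the minima on both sides as optimised at B3LYP-D3(BJ)/def2-SVP, comes to 9.8 kcal/mol at B3LYP-D3(BJ)/def2-SVP, 22.4 kcal/mol at B3LYP/6-31G(d), 21.6 kcal/mol at B3LYP/def2-SVP and 18.2 kcal/mol at ωB97X-D/6-311+G(d,p).

The reaction energy compares the two drawn sides, the separated reactants on the left and the ring on the right. The level of the optimisation gives a reaction energy in electronic energy between the separate, relaxed molecules of the two sides at B3LYP-D3(BJ)/def2-SVP in the gas phase that comes to -43.0 kcal/mol. The first single point gives a reaction energy in electronic energy between the separate, relaxed molecules of the two sides at B3LYP/6-31G(d)//B3LYP-D3(BJ)/def2-SVP in the gas phase that comes to -29.6 kcal/mol. The second one yields a reaction energy in electronic energy between the separate, relaxed molecules of the two sides at B3LYP/def2-SVP//B3LYP-D3(BJ)/def2-SVP in the gas phase that comes to -31.6 kcal/mol. The third one, with its other functional, yields a reaction energy in electronic energy between the separate, relaxed molecules of the two sides at ωB97X-D/6-311+G(d,p)//B3LYP-D3(BJ)/def2-SVP in the gas phase that comes to -40.9 kcal/mol. Outside that comparison, ωB97M-V/def2-TZVP, which benchmarks usually find more accurate, gives this step a barrier of 22.2 kcal/mol and a reaction energy of -33.7 kcal/mol on the same geometries.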